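`C/[N+:6]([CH2-:2])=[CH:4]/c1ccc([N+](=O)[O-])cc1.[CH:9]#[CH:5]>>C[N:6]1[CH2:2][CH:5]=[CH:9][C@@H:4]1c1ccc([N+](=O)[O-])cc1`

`C/[N+:6]([CH2-:2])=[CH:4]/[C:7](C)=O.[CH:9]#[CH:5]>>C[N:6]1[CH2:2][CH:5]=[CH:9][C@@H:4]1[C:7](C)=O`

One class holds both reactions shown: taken from left to right as drawn, either one is a 1,3-dipolar cycloaddition of an azomethine ylide to an alkyne.

The single change between the two reactions is the group on C4: a 4-nitrophenyl group in the 4-nitrophenyl member, an acetyl group in the acetyl member. On the left-hand side of each stand two molecules. One is acetylene, with its triple bond C9-C5. The other is the ylide, an open chain of C2, N6 and C4 in which N6 carries a methyl group and a positive formal charge, C2 is a methylene end with a negative formal charge, and N6 is double-bonded to C4. On the right-hand side of each stands one neutral molecule with a five-membered ring of N6, C2, C5, C9 and C4. Two bonds form, C4-C9 and C2-C5, and these are the bonds that the right-hand side has and the left-hand side has not. No pair of bonded atoms comes apart. C9-C5 drops to a double bond. The double bond between N6 and C4 on the left-hand side is a single bond on the right-hand side, and both formal charges are gone. The changed group sits on C4 on both sides, so it stands directly on an atom whose bonds change. In the acetyl member the carbonyl carbon C7 is the atom bound to C4. In the 4-nitrophenyl member a carbon of the benzene ring is bound to C4, and the nitro group lies further off, at the ring position opposite.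

The structures of reactants and products were optimised once, in the gas phase, and both media use them; a reaction energy is, for both members, the difference between the separate, relaxed molecules of the two sides, left-hand side subtracted from right-hand side; two reaction energies within 1.0 kcal/mol of each other are too close to call; otherwise the more negative one is named as the lower; the four reaction energies are electronic energies, computed at B3LYP-D3(BJ)/def2-SVP.

Taken in the gas phase, the reaction energy is -79.2 kcal/mol in the 4-nitrophenyl member's case and -69.7 kcal/mol in the acetyl member's: the 4-nitrophenyl member is lower in reaction energy by 9.5 kcal/mol.

In a conductor-like polarizable continuum model of toluene the 4-nitrophenyl member shows a reaction energy of -75.3 kcal/mol, the acetyl member one of -66.3 kcal/mol: a difference of 9.0 kcal/mol, and the 4-nitrophenyl member lies lower.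

Run the acetyl member's reaction forwards and the 4-nitrophenyl member's backwards, on paper: the energy of that exchange is the acetyl member's reaction energy less the 4-nitrophenyl member's.

The step from the gas phase to the conductor-like model of toluene changes the reaction energy of the 4-nitrophenyl member by +3.9 kcal/mol and that of the acetyl member by +3.4 kcal/mol; the difference between the two changes by 0.5 kcal/mol, from +9.5 kcal/mol to +9.0 kcal/mol.

Within the class (545 counted pairs from 374 reactions), the median shift of a reaction energy is 2.3 kcal/mol in size, the median change of a difference 0.4 kcal/mol; eight in ten differences change by 0.8 kcal/mol or less; a lower member is named in the gas phase in 468 pairs; in the conductor-like model of toluene that member stays lower in 462, gives way in none, and the call is too close in 6; that count includes this pair.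

For a pair of the class that was not counted, take the difference as it stands in the gas phase and use that value in the conductor-like model of toluene: eight pairs out of ten stay within 0.8 kcal/mol; the lower member stays the lower in 462 of 468 pairs that can be ranked; single reaction energies are shifted at least twice as much, 2.3 kcal/mol against 0.4 kcal/mol in the median; the counts compare one setting with the other and give no verdict on the continuum model.

In this pair the difference changes by 0.5 kcal/mol, within the rule's 0.8 kcal/mol; the 4-nitrophenyl member stays the lower member, in the gas phase and in the conductor-like model of toluene.

How often such an estimate holds was counted on some computed cases of the class; for further cases it may hold less often.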